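`COC(=O)C[N+:7](=[CH2:8])[O-:3].C1COC([C:9]#[CH:1])O1`

C8 is a bare methylene on the nitrone, with hydrogens as its two substituents. N7 next to it carries the formal positive charge and a methylene arm that leads to the methyl ester. O3 is the negatively charged end of the dipole. On the alkyne, C1 is the terminal carbon with its one hydrogen, and C9 holds the acetal carbon of a dioxolane ring.

Drawn out, the step is `COC(=O)C[N+:7](=[CH2:8])[O-:3].C1COC([C:9]#[CH:1])O1>>COC(=O)C[N:7]1[CH2:8][CH:1]=[C:9](C2OCCO2)[O:3]1`. Two bonds form, C8-C1 and O3-C9. C8-N7 drops to a single bond, C1-C9 drops from a triple to a double bond, and the ring that closes holds N7, C8, C1, C9 and O3.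

The step drawn here, read from left to right, is a 1,3-dipolar cycloaddition of a nitrone to an alkyne.

The forecaster reasoned that the acetal would pull weakly by induction. The alkyne should then be close to an unactivated one. The forecaster judged that neither partner was strongly polarized toward the other, and it expected a moderate frontier orbital gap. One would expect a barrier somewhat above that of an activated alkyne. The forecaster reasoned that an alkyne pi bond was relatively weak, and it expected the two new bonds to leave the step strongly exothermic.

Now the height of the climb. Unless something else is named, an energy here is an electronic energy at ωB97M-V/def2-TZVP on geometries from B3LYP-D3(BJ)/def2-SVP in the gas phase and a barrier is counted from the complex of the two partners. The saddle point stands at a barrier of 15.1 kcal/mol at ωB97M-V/def2-TZVP//B3LYP-D3(BJ)/def2-SVP in the gas phase, in electronic energy, above the complex of the two partners. The blind forecast of 16.0 kcal/mol for the barrier in electronic energy above the complex of the two partners at ωB97M-V/def2-TZVP//B3LYP-D3(BJ)/def2-SVP in the gas phase proved 0.9 kcal/mol too high, which counts as a hit.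

That was the bare electronic energy, the bottom rung of a ladder of kinds. Next up is a barrier of 15.4 kcal/mol at ωB97M-V/def2-TZVP//B3LYP-D3(BJ)/def2-SVP in the gas phase, in electronic energy with zero-point energy, above the complex of the two partners. The rung after that holds a barrier of 14.5 kcal/mol at ωB97M-V/def2-TZVP//B3LYP-D3(BJ)/def2-SVP in the gas phase, in enthalpy, above the complex of the two partners. Then comes a barrier of 16.8 kcal/mol at ωB97M-V/def2-TZVP//B3LYP-D3(BJ)/def2-SVP in the gas phase, in free energy (harmonic, 1 atm), above the complex of the two partners. Switching the standard state brings a barrier of 16.8 kcal/mol at ωB97M-V/def2-TZVP//B3LYP-D3(BJ)/def2-SVP in the gas phase, in free energy (harmonic, 1 M), above the complex of the two partners.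

The treatment of low modes after Grimme gives each vibration an entropy between that of a harmonic oscillator and that of a free rotor, the softer the vibration the closer to the rotor, while zero-point energy and enthalpy stay harmonic. With it the ladder shows a barrier of 16.5 kcal/mol at ωB97M-V/def2-TZVP//B3LYP-D3(BJ)/def2-SVP in the gas phase, in free energy (low modes after Grimme, 1 atm), above the complex of the two partners. The final rung is a barrier of 16.5 kcal/mol at ωB97M-V/def2-TZVP//B3LYP-D3(BJ)/def2-SVP in the gas phase, in free energy (low modes after Grimme, 1 M), above the complex of the two partners.

Now the method. Level after level on the same structures (the saddle point and the minima on both sides, from B3LYP-D3(BJ)/def2-SVP), the barrier in electronic energy above the complex of the two partners in the gas phase reads 12.0 kcal/mol at B3LYP-D3(BJ)/def2-SVP, 14.4 kcal/mol at B3LYP-D3(BJ)/def2-TZVP, 13.3 kcal/mol at M06-2X/6-31G(d), 14.1 kcal/mol at ωB97X-D/def2-SVP and 15.1 kcal/mol at ωB97M-V/def2-TZVP. Taken singly, going from B3LYP-D3(BJ)/def2-SVP to M06-2X/6-31G(d)//B3LYP-D3(BJ)/def2-SVP, in electronic energy in the gas phase, raises the barrier, counted from the complex of the two partners, by 1.3 kcal/mol. In the same way, going from B3LYP-D3(BJ)/def2-SVP to ωB97X-D/def2-SVP//B3LYP-D3(BJ)/def2-SVP, in electronic energy in the gas phase, raises the barrier, counted from the complex of the two partners, by 2.1 kcal/mol. Then, within one functional, going from B3LYP-D3(BJ)/def2-SVP to B3LYP-D3(BJ)/def2-TZVP//B3LYP-D3(BJ)/def2-SVP, in electronic energy in the gas phase, raises the barrier, counted from the complex of the two partners, by 2.4 kcal/mol.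

Two solvents remain, each under two models. At B3LYP-D3(BJ)/def2-SVP, in electronic energy, a conductor-like polarizable continuum model of acetonitrile in place of the gas phase moves the barrier, counted from the complex of the two partners, by 0.9 kcal/mol: the two values count as about the same. Swapping the model, at B3LYP-D3(BJ)/def2-SVP, in electronic energy, the SMD (solvation model based on density) continuum model of acetonitrile in place of the gas phase moves the barrier, counted from the complex of the two partners, by 0.8 kcal/mol: the two values count as about the same. Next the second solvent: at B3LYP-D3(BJ)/def2-SVP, in electronic energy, a conductor-like polarizable continuum model of toluene in place of the gas phase moves the barrier, counted from the complex of the two partners, by 0.5 kcal/mol: the two values count as about the same. Swapping again, at B3LYP-D3(BJ)/def2-SVP, in electronic energy, the SMD (solvation model based on density) continuum model of toluene in place of the gas phase moves the barrier, counted from the complex of the two partners, by 0.4 kcal/mol: the two values count as about the same.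

Where does all this lead? The path ends at the ring `COC(=O)CN1CC=C(C2OCCO2)O1`. The step closes with a -48.3 kcal/mol reaction energy at B3LYP-D3(BJ)/def2-SVP in the gas phase, in electronic energy, between the minima at the two ends of the path. It also closes with a -50.3 kcal/mol reaction energy at ωB97M-V/def2-TZVP//B3LYP-D3(BJ)/def2-SVP in the gas phase, in electronic energy, between the minima at the two ends of the path. The blind forecast of -41.0 kcal/mol for the reaction energy in electronic energy between the minima at the two ends of the path at ωB97M-V/def2-TZVP//B3LYP-D3(BJ)/def2-SVP in the gas phase proved 9.3 kcal/mol too high.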